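Start with the drawing: `N#CC[N:7]=[N+:4]=[N-:1].O=[N+]([O-])c1cccc(C[C:3]#[CH:6])c1>>N#CC[n:7]1[n:4][n:1][cH:6][c:3]1Cc1cccc([N+](=O)[O-])c1`. N7 of the azide carries a methylene, and that methylene carries a cyano group. N4 is the middle nitrogen, and N1 is the open end. On the alkyne, C3 carries a methylene joined to a ring with a nitro group, while C6 is the bare end with its hydrogen. N7-C3 forms and N1-C6 forms. The product has a five-membered ring with three nitrogens in a row, and the two substituents stand on neighbouring ring atoms.

As drawn, from left to right, this step is a 1,3-dipolar cycloaddition of an azide to an alkyne.

The forecaster reasoned that the cyano group would make the azide only a slightly better acceptor. It reasoned that the methylene would insulate the nitroaryl ring from the triple bond. It expected a terminal alkyne to be an unactivated partner. It also expected an extra penalty for forcing the two substituted ends together. The forecaster reasoned that turning pi bonds into two new ring bonds would release energy strongly. It expected the neighbouring groups to give a slight part of that back.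

From here on, unless the sentence names something else, read every energy as electronic energy at ωB97M-V/def2-TZVP on geometries from B3LYP-D3(BJ)/def2-SVP in the gas phase and every barrier as measured from the separated molecules. The calculation arrives at a 15.5 kcal/mol barrier in electronic energy above the separated molecules at ωB97M-V/def2-TZVP//B3LYP-D3(BJ)/def2-SVP in the gas phase. The blind forecast of 26.0 kcal/mol for the barrier in electronic energy above the separated molecules at ωB97M-V/def2-TZVP//B3LYP-D3(BJ)/def2-SVP in the gas phase lies 10.5 kcal/mol over the calculated value.

Now the kind of energy. Next in line stands a 16.4 kcal/mol barrier in electronic energy with zero-point energy above the separated molecules at ωB97M-V/def2-TZVP//B3LYP-D3(BJ)/def2-SVP in the gas phase. Enthalpy brings a 15.9 kcal/mol barrier in enthalpy above the separated molecules at ωB97M-V/def2-TZVP//B3LYP-D3(BJ)/def2-SVP in the gas phase. The height that governs how fast a step goes comes next: the climb from the starting molecules to the saddle point once thermal motion is counted in. Here the calculation has a 30.6 kcal/mol barrier in free energy (harmonic, 1 atm) above the separated molecules at ωB97M-V/def2-TZVP//B3LYP-D3(BJ)/def2-SVP in the gas phase. Treating the low modes differently brings a 31.0 kcal/mol barrier in free energy (low modes after Grimme, 1 atm) above the separated molecules at ωB97M-V/def2-TZVP//B3LYP-D3(BJ)/def2-SVP in the gas phase. A change of standard state brings a 28.7 kcal/mol barrier in free energy (harmonic, 1 M) above the separated molecules at ωB97M-V/def2-TZVP//B3LYP-D3(BJ)/def2-SVP in the gas phase. With both changes there stands a 29.1 kcal/mol barrier in free energy (low modes after Grimme, 1 M) above the separated molecules at ωB97M-V/def2-TZVP//B3LYP-D3(BJ)/def2-SVP in the gas phase.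

The geometries stay put while the method changes: the barrier in electronic energy above the separated molecules in the gas phase, always with the saddle point and the minima on both sides as optimised at B3LYP-D3(BJ)/def2-SVP, comes to 8.5 kcal/mol at B3LYP-D3(BJ)/def2-SVP, 18.5 kcal/mol at M06-2X/def2-TZVP, 17.6 kcal/mol at ωB97X-D/def2-TZVP and 15.5 kcal/mol at ωB97M-V/def2-TZVP. Put as a shift, in electronic energy in the gas phase, the change from B3LYP-D3(BJ)/def2-SVP to M06-2X/def2-TZVP//B3LYP-D3(BJ)/def2-SVP raises the barrier, counted from the separated molecules, by 10.0 kcal/mol. Likewise, in electronic energy in the gas phase, the change from B3LYP-D3(BJ)/def2-SVP to ωB97X-D/def2-TZVP//B3LYP-D3(BJ)/def2-SVP raises the barrier, counted from the separated molecules, by 9.1 kcal/mol.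

Solvent enters last, through two continuum models for each of two solvents. For the first solvent, at B3LYP-D3(BJ)/def2-SVP, in electronic energy, a conductor-like polarizable continuum model of acetonitrile in place of the gas phase raises the barrier, counted from the separated molecules, by 3.0 kcal/mol. Then, with the other model, at B3LYP-D3(BJ)/def2-SVP, in electronic energy, the SMD (solvation model based on density) continuum model of acetonitrile in place of the gas phase raises the barrier, counted from the separated molecules, by 2.0 kcal/mol. For the second solvent, at B3LYP-D3(BJ)/def2-SVP, in electronic energy, a conductor-like polarizable continuum model of toluene in place of the gas phase raises the barrier, counted from the separated molecules, by 1.7 kcal/mol. Then, with its other model, at B3LYP-D3(BJ)/def2-SVP, in electronic energy, the SMD (solvation model based on density) continuum model of toluene in place of the gas phase moves the barrier, counted from the separated molecules, by 0.9 kcal/mol: the two values count as about the same.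

That leaves the product. The path ends with a reaction energy that comes to -67.3 kcal/mol in electronic energy between the minima at the two ends of the path at ωB97M-V/def2-TZVP//B3LYP-D3(BJ)/def2-SVP in the gas phase. The starting method gives a reaction energy that comes to -65.8 kcal/mol in electronic energy between the minima at the two ends of the path at B3LYP-D3(BJ)/def2-SVP in the gas phase. The calculation also has a reaction energy that comes to -76.7 kcal/mol in electronic energy between the separate, relaxed molecules of the two sides at ωB97M-V/def2-TZVP//B3LYP-D3(BJ)/def2-SVP in the gas phase. As to the energy released, the blind forecast of -60.0 kcal/mol for the reaction energy in electronic energy between the separate, relaxed molecules of the two sides at ωB97M-V/def2-TZVP//B3LYP-D3(BJ)/def2-SVP in the gas phase lies 16.7 kcal/mol over the calculated value.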